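What is the barrier of the step `C[B:5](C)[CH2:8]/[CH:6]=[CH:9]/c1cccc([N+](=O)[O-])c1>>C[B:5](C)[C@@H:9](c1cccc([N+](=O)[O-])c1)[CH:6]=[CH2:8]`, and how does the quoted number change from one kind of energy to the next?

The bond B5-C9 has to form and the bond B5-C8 has to break. In the reactant, B5 is bound to the methylene carbon C8, and the double bond joins C6 and C9, with the nitrophenyl ring on C9. In the product, B5 is bound to C9, which keeps the ring, and C8 is the terminal methylene carbon of a new double bond. The two methyl groups stay on boron throughout. As drawn, C8-C6 rises to a double bond and C6-C9 drops to a single bond, in the same step.

The step drawn here, read from left to right, is a 1,3-borotropic shift of an allylboron compound.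

How high is the saddle point between these two structures? What happens to that figure as each kind of energy replaces the one before it? And where does the step end, measured from its start?

To settle the convention, energies are given in electronic energy at ωB97M-V/def2-TZVP//B3LYP-D3(BJ)/def2-SVP in the gas phase, unless something else is named, and a barrier is counted from the minimum at the reactant end of the path. Starting from the bare electronic energy, the calculation finds a barrier in electronic energy above the minimum at the reactant end of the path at ωB97M-V/def2-TZVP//B3LYP-D3(BJ)/def2-SVP in the gas phase that comes to 12.7 kcal/mol.

Zero-point energy comes next, with a barrier in electronic energy with zero-point energy above the minimum at the reactant end of the path at ωB97M-V/def2-TZVP//B3LYP-D3(BJ)/def2-SVP in the gas phase that comes to 13.5 kcal/mol. Seen as a shift, going from electronic energy to electronic energy with zero-point energy at B3LYP-D3(BJ)/def2-SVP in the gas phase moves the barrier, counted from the minimum at the reactant end of the path, by 0.8 kcal/mol, which counts as about the same.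

The enthalpy of activation is the difference in enthalpy between the transition state and the reactant, which is the electronic energy difference corrected for zero-point and thermal energy. For this step the enthalpy term appears as a barrier in enthalpy above the minimum at the reactant end of the path at ωB97M-V/def2-TZVP//B3LYP-D3(BJ)/def2-SVP in the gas phase that comes to 12.6 kcal/mol.

The next kind is free energy, and its harmonic form yields a barrier in free energy (harmonic, 1 atm) above the minimum at the reactant end of the path at ωB97M-V/def2-TZVP//B3LYP-D3(BJ)/def2-SVP in the gas phase that comes to 16.7 kcal/mol. Seen as a shift, going from electronic energy to free energy (harmonic, 1 atm) at B3LYP-D3(BJ)/def2-SVP in the gas phase raises the barrier, counted from the minimum at the reactant end of the path, by 3.9 kcal/mol.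

The treatment of the low modes is the next setting, and it brings a barrier in free energy (low modes after Grimme, 1 atm) above the minimum at the reactant end of the path at ωB97M-V/def2-TZVP//B3LYP-D3(BJ)/def2-SVP in the gas phase that comes to 15.2 kcal/mol. For this treatment, going from electronic energy to free energy (low modes after Grimme, 1 atm) at B3LYP-D3(BJ)/def2-SVP in the gas phase raises the barrier, counted from the minimum at the reactant end of the path, by 2.5 kcal/mol.

The standard state is the final setting. The harmonic treatment then yields a barrier in free energy (harmonic, 1 M) above the minimum at the reactant end of the path at ωB97M-V/def2-TZVP//B3LYP-D3(BJ)/def2-SVP in the gas phase that comes to 16.7 kcal/mol. With the low modes after Grimme, the step has a barrier in free energy (low modes after Grimme, 1 M) above the minimum at the reactant end of the path at ωB97M-V/def2-TZVP//B3LYP-D3(BJ)/def2-SVP in the gas phase that comes to 15.2 kcal/mol.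

It remains to see where the step leads. The step has a reaction energy in electronic energy between the minima at the two ends of the path at ωB97M-V/def2-TZVP//B3LYP-D3(BJ)/def2-SVP in the gas phase that comes to 3.9 kcal/mol. The geometry level gives a reaction energy in electronic energy between the minima at the two ends of the path at B3LYP-D3(BJ)/def2-SVP in the gas phase that comes to 5.6 kcal/mol.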